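`N#C[C:8]([CH:6]=[CH2:7])=[CH2:3].C[C:2](c1ccccc1)=[S:4]>>C[C@@:2]1(c2ccccc2)[CH2:7][CH:6]=[C:8](C#N)[CH2:3][S:4]1`

`C[C:8]([CH:6]=[CH2:7])=[CH2:3].C[C:2](c1ccccc1)=[S:4]>>C[C:8]1=[CH:6][CH2:7][C@@:2](C)(c2ccccc2)[S:4][CH2:3]1`

The pair shown is made of two reactions of a single class: each time, from left to right as drawn, a hetero-Diels-Alder reaction of a diene with a thiocarbonyl compound.

The single change between the two reactions is the group on C8: a cyano group in the cyano member, a methyl group in the methyl member. The left-hand side of each member holds two molecules. One is a diene, the chain C3, C8, C6, C7 with double bonds at C8-C3 and C7-C6 and the varied group on C8. The other, identical in both members, is the thiocarbonyl compound, whose C2 carries a methyl group and a phenyl ring and is double-bonded to S4. The right-hand side of each member holds one molecule, with a six-membered ring running S4, C2, C7, C6, C8, C3 and back to S4. The same bonds change in both members. Two bonds form: C7-C2 joins one end of the diene to the thiocarbonyl carbon, and C3-S4 joins the other end of the diene to sulfur. C2-S4, C7-C6 and C8-C3 each drop to a single bond, and C6-C8 rises to a double bond. The varied group sits on an atom whose bonds change. On the left-hand side it is attached to C8, an inner carbon of the diene and the neighbour of C3, the atom that takes the new bond to S4. On the right-hand side it is attached to the ring carbon C8, at one end of the double bond C6-C8 and next to C3, the ring carbon bonded to S4.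

The structures of reactants and products were optimised once, at B3LYP-D3(BJ)/def2-SVP, and their harmonic frequencies come from that level too; lower means further towards the negative; at 1.0 kcal/mol or less apart, two reaction energies are too close to call; the level B3LYP-D3(BJ)/def2-SVP and the gas phase are common to the four reaction energies; both reaction energies are defined alike: the difference between the separate, relaxed molecules of the two sides, with the left-hand side subtracted; in the zero-point-corrected energy each molecule's electronic energy is raised by the zero-point energy of its harmonic vibrations. In electronic energy the cyano member shows a reaction energy of -36.6 kcal/mol, the methyl member one of -35.1 kcal/mol: a difference of 1.5 kcal/mol, and the cyano member lies lower. For the reaction energy in the zero-point-corrected energy the calculation returns -32.7 kcal/mol for the cyano member and -31.3 kcal/mol for the methyl member; the two differ by 1.4 kcal/mol, with the cyano member the lower. Run the methyl member's reaction forwards and the cyano member's backwards, on paper: the energy of that exchange is the methyl member's reaction energy less the cyano member's. The cyano member's reaction energy shifts by +3.9 kcal/mol between electronic energy and the zero-point-corrected energy; the methyl member's shifts by +3.8 kcal/mol; the difference between the two changes by 0.1 kcal/mol, from +1.5 kcal/mol to +1.4 kcal/mol. For 32 counted pairs from 54 reactions of the class, signs aside, the median is 3.8 kcal/mol for a reaction energy's shift and 0.2 kcal/mol for a difference's change, and 0.4 kcal/mol bounds the change in eight pairs out of ten; a lower member can be named in electronic energy in 26 pairs: in the zero-point-corrected energy the same member is lower in 26, the other in none, and the call is too close in none; this pair is one of the pairs counted for the class. Looking ahead to the next pair of this class, the difference in electronic energy serves as the estimate in the zero-point-corrected energy, to within 0.4 kcal/mol eight times out of ten; the lower member stays the lower in 26 of 26 pairs that can be ranked; single reaction energies are shifted at least twice as much, 3.8 kcal/mol against 0.2 kcal/mol in the median; what is measured is the change of the kind of energy, not the error of the harmonic treatment. For this pair the rule is off by 0.1 kcal/mol, a miss within the 0.4 kcal/mol that covers eight pairs in ten; the ranking is the same both times: the cyano member lies lower in electronic energy and in the zero-point-corrected energy.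

How often such an estimate holds was counted on some computed cases of the class; for further cases it may hold less often.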